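`COC[C:6](=[C:1]=[O:9])[C:7](C)=[O:2].[CH2:8]=[O:5]>>COC[C:6]1=[C:7](C)[O:2][CH2:8][O:5][C:1]1=[O:9]`

`COC[C:6](=[C:1]=[O:9])[C:7](C)=[O:2].FC(F)(F)[CH:8]=[O:5]>>COC[C:6]1=[C:7](C)[O:2][C@H:8](C(F)(F)F)[O:5][C:1]1=[O:9]`

Taken from left to right as drawn, each of the two reactions is a [4+2] cycloaddition of an alpha-oxoketene with a carbonyl compound to a 1,3-dioxin-4-one.

A single substituent on C8 separates the two reactions: the hydrogen member carries a hydrogen there, the trifluoromethyl member a trifluoromethyl group. The left-hand side of each reaction holds two molecules. One of them is the same in both members: a ketene whose carbon C1 is double-bonded to O9 and to C6, with C6 also bearing a methoxymethyl group and the acetyl carbon C7, whose carbonyl oxygen is O2. The other is the carbonyl compound, in which C8 is double-bonded to O5. The right-hand side of each reaction holds one molecule, with a six-membered ring that runs through C1, C6, C7, O2, C8 and O5. Two bonds appear on that side: O2-C8 forms, and C1-O5 forms. No connection between two atoms is lost. C6-C1 drops to a single bond, O2-C7 drops to a single bond, and C8-O5 drops to a single bond, while C7-C6 rises to a double bond. The changed group therefore stands directly on an atom whose bonds change, on both sides: on the left at the carbonyl carbon, on the right at the ring carbon between O2 and O5. In the hydrogen member that ring carbon is a methylene; in the trifluoromethyl member it is a stereocentre, drawn in one configuration.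

Two reaction energies within 1.0 kcal/mol of each other are too close to call; otherwise the more negative one is named as the lower; in the solvent model no structure is relaxed again: reactants and products stand as optimised in the gas phase; one definition serves both members: right-hand side less left-hand side, taken between the separate, relaxed molecules of the two sides; the reaction energies compared are electronic ones, from the single level B3LYP-D3(BJ)/def2-SVP.

In the gas phase the reaction energy of the hydrogen member is -37.4 kcal/mol and that of the trifluoromethyl member -36.8 kcal/mol: too close to call, the difference being 0.6 kcal/mol.

In a conductor-like polarizable continuum model of acetonitrile the hydrogen member shows a reaction energy of -36.1 kcal/mol, the trifluoromethyl member one of -34.7 kcal/mol: the hydrogen member is lower in reaction energy by 1.4 kcal/mol.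

Subtracting the hydrogen member's reaction energy from the trifluoromethyl member's gives the energy of a formal exchange: the trifluoromethyl member's reaction forwards, the hydrogen member's backwards.

The hydrogen member's reaction energy shifts by +1.3 kcal/mol between the gas phase and the conductor-like model of acetonitrile; the trifluoromethyl member's shifts by +2.1 kcal/mol; that takes the difference from +0.6 kcal/mol to +1.4 kcal/mol: a change of 0.8 kcal/mol.

In this class, where 824 pairs of 468 reactions are counted, signs aside, the median is 1.7 kcal/mol for a reaction energy's shift and 0.5 kcal/mol for a difference's change, and 1.1 kcal/mol bounds the change in eight pairs out of ten; 551 pairs can be ranked in the gas phase, and in the conductor-like model of acetonitrile the ranking is unchanged in 502, reversed in 1 and lost, as too close, in 48; the pairs counted for the class include this pair.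

For one more pair from the class, estimate the difference in the conductor-like model of acetonitrile by the one in the gas phase; eight times out of ten the two lie within 1.1 kcal/mol; the ranking is kept in 502 of 551 ranked pairs; one reaction energy alone shifts by 1.7 kcal/mol in the median, at least double the 0.5 kcal/mol of a difference; whether the continuum model is right in itself, these counts do not say.

In this pair the difference changes by 0.8 kcal/mol, within the rule's 1.1 kcal/mol; and a ranking is possible in the conductor-like model of acetonitrile (the hydrogen member lower) but not in the gas phase.

How often such an estimate holds was counted on some computed cases of the class; for further cases it may hold less often.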